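The forecaster could see the drawn structures, the labelled atoms and the list of bonds that change. It could see no energy, no distance and no bond order from any calculation.

The starting material is `Fc1cc(F)cc([C:4](/[CH:1]=[CH:9]\[CH:3]=[CH2:8])=[O:2])c1`, a ketone that carries a difluorophenyl ring on the carbonyl carbon C4 and a diene chain on the other side. The chain runs from O2 through C4, C1, C9 and C3 to the terminal methylene C8. The product is `Fc1cc(F)cc([C:4]2=[CH:1][CH:9]=[CH:3][CH2:8][O:2]2)c1`, in which the chain has become a six-membered ring. In the drawing, C8-O2 forms. C4-O2 drops to a single bond, C1-C4 rises to a double bond, C9-C1 drops to a single bond, C3-C9 rises to a double bond and C8-C3 drops to a single bond. Nothing breaks.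

The forecaster reasoned that the cis double bond in the middle of the chain should keep the methylene end within reach of the carbonyl oxygen. It thought that closures of an oxygen-ended triene would generally go under mild heating. It expected the barrier to lie a little above that of simple alkyl dienones, since the aryl ring would have to twist partly away from the carbonyl on the way up. On the geometry, the forecaster argued that the forming bond of such a ring closure should be long at the top of the hill, and that a carbon-oxygen closure should be somewhat tighter than an all-carbon one. The forecaster judged the change from a conjugated aryl ketone to a cyclic enol ether to be close to thermoneutral, so it expected a transition state roughly midway between the two ends.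

Now to the computed path, starting with its geometry. In the calculation, the path runs in one stage. The optimised saddle point has a C8-O2 distance of 1.98 Å at the transition state, and the forecast of 2.05 Å for C8-O2 was 0.07 Å too long, which counts as a hit. For reference, the finished ring shows a C8-O2 distance of 1.43 Å at the product end of the path.

The height of the hill comes next, and it needs a convention: barriers are counted from the minimum at the reactant end of the path; unless something else is named they are given in electronic energy with zero-point energy, in the gas phase, at ωB97M-V/def2-TZVP//B3LYP-D3(BJ)/def2-SVP. The choice of functional and basis set was varied on fixed geometries: keeping the structures of the saddle point and of the minima on both sides as B3LYP-D3(BJ)/def2-SVP gave them, the barrier in electronic energy with zero-point energy above the minimum at the reactant end of the path in the gas phase is 16.3 kcal/mol at B3LYP-D3(BJ)/def2-SVP, 16.9 kcal/mol at B3LYP/6-31G(d), 15.9 kcal/mol at B3LYP-D3(BJ)/def2-TZVP, 14.9 kcal/mol at PBE0-D3(BJ)/def2-SVP and 16.6 kcal/mol at ωB97M-V/def2-TZVP. The value to hold against the forecast is a barrier of 16.6 kcal/mol in electronic energy with zero-point energy above the minimum at the reactant end of the path at ωB97M-V/def2-TZVP//B3LYP-D3(BJ)/def2-SVP in the gas phase; the blind forecast of 23.0 kcal/mol for the barrier in electronic energy with zero-point energy above the minimum at the reactant end of the path at ωB97M-V/def2-TZVP//B3LYP-D3(BJ)/def2-SVP in the gas phase was 6.4 kcal/mol too high. Across the whole step the calculation finds a -7.3 kcal/mol reaction energy in electronic energy with zero-point energy between the minima at the two ends of the path at ωB97M-V/def2-TZVP//B3LYP-D3(BJ)/def2-SVP in the gas phase. A surrounding medium was also tried. For the polar case, going from the gas phase to the SMD (solvation model based on density) continuum model of acetonitrile at B3LYP-D3(BJ)/def2-SVP, in electronic energy, moves the barrier, counted from the reactant at its lowest located minimum, by 0.4 kcal/mol, which counts as about the same. For the nonpolar one, going from the gas phase to the SMD (solvation model based on density) continuum model of toluene at B3LYP-D3(BJ)/def2-SVP, in electronic energy, moves the barrier, counted from the reactant at its lowest located minimum, by 0.0 kcal/mol, which counts as about the same.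

What remains is how far the bonds have come at the saddle point. A word on the measures used: the bond orders are of Wiberg's kind, in the IAO basis and the charges are IAO charges, at B3LYP-D3(BJ)/def2-SVP. The new link appears as C8-O2 with a bond order of 0.38 at the transition state, and the carbonyl as C4-O2 with a bond order of 1.50. Along the carbon chain one finds C1-C4 with a bond order of 1.27, C9-C1 with a bond order of 1.43 and C3-C9 with a bond order of 1.41. The terminal alkene stands as C8-C3 with a bond order of 1.43. The charges at the two ends that meet can be followed as well. The methylene carbon goes from -0.23 e on C8 at the reactant end of the path to -0.10 e on C8 at the transition state. The oxygen goes from -0.42 e on O2 at the reactant end of the path to -0.39 e on O2 at the transition state. Expressed as progress, C8-O2 has made 37% of its change in bond order. On the position of the saddle point along the path, the blind forecast that the transition state would be central does not hold: this is an early transition state.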